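The oxazol-2-yl member: `O=[C:7]1[C@@H:6]2[CH:5]=[CH:1][C@H:8]([O:4]1)[CH:9]=[C:3]2c1ncco1>>O=[C:7]=[O:4].c1coc(-[c:3]2[cH:6][cH:5][cH:1][cH:8][cH:9]2)n1`. The hydrogen member: `O=[C:7]1[C@H:6]2[CH:5]=[CH:1][C@@H:8]([O:4]1)[CH:9]=[CH:3]2>>O=[C:7]=[O:4].[cH:6]1[cH:5][cH:1][cH:8][cH:9][cH:3]1`. As drawn, from left to right, either reaction is a retro-Diels-Alder loss of carbon dioxide from the bicyclic adduct of a 2-pyrone and an alkyne.

The single change between the two structures is the group on C3: the oxazol-2-yl member carries an oxazol-2-yl ring there, and the hydrogen member carries a hydrogen atom. Each reactant is a bicyclic lactone in which two bridgehead carbons are linked by three bridges of two atoms each. The bridgeheads are C6 and C8. One bridge is the ester unit, with C7 attached to C6 and the ring oxygen O4 attached to C8. The other two bridges are the double bonds C5-C1 and C3-C9. In both reactions no bond forms, and two bonds break: C6-C7 and C8-O4. O4-C7 rises to a double bond, and C7 leaves with its two oxygen atoms. C6-C5, C6-C3, C1-C8 and C8-C9 gain double-bond character in the new benzene ring. The varied group stands on C3, an atom that keeps its bonded neighbours and lies directly next to the bridgehead C6, which is a reacting atom. Carbon dioxide is a product of both members. The second product is benzene for the hydrogen member and benzene bearing the oxazol-2-yl group on C3 for the oxazol-2-yl member.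

Two barriers that lie 1.0 kcal/mol or less apart count as too close to call; no structure is optimised anew for either level: the geometries are those of B3LYP-D3(BJ)/def2-SVP; the two barriers have the same kind of zero: the reactant at its lowest located minimum; the barriers are given in electronic energy, in the gas phase. At B3LYP-D3(BJ)/def2-SVP the calculation gives 14.8 kcal/mol for the oxazol-2-yl member and 13.9 kcal/mol for the hydrogen member; at 0.9 kcal/mol apart the two are too close to call. At ωB97M-V/def2-TZVP, the oxazol-2-yl member has a barrier of 19.9 kcal/mol and the hydrogen member one of 18.7 kcal/mol; between the two lies a gap of 1.2 kcal/mol, the hydrogen member being the lower. The barriers move by +5.1 kcal/mol for the oxazol-2-yl member and by +4.8 kcal/mol for the hydrogen member between B3LYP-D3(BJ)/def2-SVP and ωB97M-V/def2-TZVP; the hydrogen member's barrier less the oxazol-2-yl member's makes a gap of -0.9 kcal/mol before the change and of -1.2 kcal/mol after, a move of 0.3 kcal/mol. For the 329 pairs counted in this class, which 247 reactions make up, the median size of a barrier's move is 4.9 kcal/mol, that of a gap's move 0.2 kcal/mol; 0.4 kcal/mol or less is the move of eight gaps in ten; the order that is called at B3LYP-D3(BJ)/def2-SVP, in 129 pairs, stands at ωB97M-V/def2-TZVP in 118, is turned round in none and is too close to call in 11; this pair is among those counted. With a further pair of the class in view, the estimate of the gap at ωB97M-V/def2-TZVP is the gap at B3LYP-D3(BJ)/def2-SVP, to within 0.4 kcal/mol in eight cases of ten; a barrier by itself moves by 4.9 kcal/mol in the median, at least twice as far as a gap (0.2 kcal/mol); how true either level is lies outside these numbers. Here the gap moves by 0.3 kcal/mol, which is within the allowance of 0.4 kcal/mol; at B3LYP-D3(BJ)/def2-SVP the two are too close to call; at ωB97M-V/def2-TZVP the hydrogen member has the lower barrier.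

How often such an estimate holds was counted on some computed cases of the class; for further cases it may hold less often.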